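`CC(C)(C)[C:5]1=[CH:8][CH2:3]C[CH2:9]1`

A tert-butyl group stands on C5 in the reaction `CC(C)(C)[C:5]1=[CH:8][CH2:3]C[CH2:9]1>>CC(C)(C)[C:5]1=[CH:9]C[CH:3]=[CH:8]1.[H][H]`, and C5 is one of the two alkene carbons of the ring. As drawn, from left to right, this step is a loss of dihydrogen from a five-membered ring (a 1,4-elimination across the ring). The reactant is a cyclopentene whose five ring atoms are C5, C8, C3, C9 and one unlabelled methylene carbon. C5 bears no hydrogen: its three neighbours are the quaternary carbon of the tert-butyl group, C8 and C9. C8, the other alkene carbon, bears one hydrogen and is bonded to C3. C3 and C9 are both methylene carbons, and each is allylic: C3 stands next to C8, C9 next to C5. The unlabelled methylene carbon links C3 to C9. H3 is one of the two hydrogens on C3, and H9 is one of the two hydrogens on C9. The tert-butyl group stands directly on the alkene carbon next to C9 and two ring bonds away from C3. Two bonds to hydrogen break, H3-C3 and C9-H9, and the other hydrogen on each of these carbons stays in place. H3-H9 forms, which gives dihydrogen as a separate molecule. C3-C8 rises to a double bond, C5-C9 rises to a double bond, and C8-C5 drops to a single bond. No carbon-carbon bond forms or breaks, and the unlabelled methylene carbon and the tert-butyl group keep all their bonds. The ring of the product is a cyclopentadiene: C3, C8 and C9 each bear one hydrogen, C5 still bears the tert-butyl group, and the unlabelled carbon is now the sole saturated ring atom. B3LYP-D3(BJ)/def2-SVP for energies, geometries and harmonic frequencies alike, an ideal gas at 298.15 K and 1 atm; in this class one molecule passes through the saddle point, and barriers count from the reactant at its lowest located minimum. The Gibbs free energy of activation is the electronic barrier plus the changes in zero-point energy and thermal enthalpy, plus the entropy term, which is minus the temperature times the change in entropy. A correction of -4.9 kcal/mol leads from 61.0 kcal/mol in electronic energy to 56.1 kcal/mol in free energy. 159 reactions of the class are counted: their median correction is -4.1 kcal/mol, and four of five run from -4.8 kcal/mol to -3.7 kcal/mol; here it lies under that range. What to try on a further reaction of the class: take off 4.1 kcal/mol, allow a margin of 0.7 kcal/mol; at least four cases in five stayed inside that. Here: 56.9 kcal/mol with the median correction, 56.1 kcal/mol by the calculation: 0.8 kcal/mol apart, outside the margin.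

How often such an estimate holds was counted on some computed cases of the class; for further cases it may hold less often.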